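The bonds to be made and broken can all be read from the drawing: `COC(=O)C[C:2]1=[C:5](C)[CH2:4][N:8]=[N:9][CH2:1]1>>COC(=O)C[C:2]([C:5](C)=[CH2:4])=[CH2:1].[N:8]#[N:9]`. The step drawn here, read from left to right, is a retro-Diels-Alder loss of dinitrogen from a 3,6-dihydropyridazine to a diene. The bonds that break are C4-N8 and C1-N9, the two links that hold the nitrogen pair in the ring. No two atoms that stand apart in the reactant become joined in the products; what is made is extra bond order on bonds already there. C4-C5 rises to a double bond, and C2-C1 rises to a double bond. N9-N8 rises to a triple bond. C5-C2, the ring double bond of the reactant, drops to a single bond.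

The reactant is one neutral molecule with a six-membered ring of four carbons and two nitrogens, and going round it the atoms run C1, C2, C5, C4, N8, N9. C1 and C4 are both methylene carbons, each with two hydrogens and each bonded to one nitrogen. The two halves of the ring differ. C2 bears a methylene that carries the methyl ester group, and C5 bears a methyl group. C1 is thus the neighbour of the carbon with the ester side chain, and C4 the neighbour of the carbon with the methyl group. No bond of the ester side chain or of the methyl group changes, and no hydrogen moves. The ring is gone in the products: dinitrogen leaves as its own molecule, and C1 and C4 are the two methylene ends of an open-chain diene, with the ester side chain still on C2 and the methyl group still on C5.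

The geometries come from B3LYP-D3(BJ)/def2-SVP; the barriers, electronic energies in the gas phase, count from the reactant at its lowest located minimum. 12.1 kcal/mol at B3LYP-D3(BJ)/def2-SVP, 10.4 kcal/mol at B3LYP-D3(BJ)/def2-TZVP: this step's barrier moves by -1.7 kcal/mol between the two. Its class, 326 steps computed alike, has a median of -1.7 kcal/mol for that change, with eight of ten from -2.0 kcal/mol to -1.2 kcal/mol: this step lies inside that span. Add the class's median to a barrier at B3LYP-D3(BJ)/def2-SVP: in eight of ten or more of these steps the sum lay within 0.5 kcal/mol of the barrier at B3LYP-D3(BJ)/def2-TZVP; on a next step of the class allow for as much. Tried on this step: 10.4 kcal/mol expected, 10.4 kcal/mol found at B3LYP-D3(BJ)/def2-TZVP: off by 0.0 kcal/mol, inside the allowance.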